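`CC(=O)c1ccc([SiH2:1][CH2:7][C:3]#[N:2])cc1`

Right, the drawing comes first. Si1 carries two hydrogens and a benzene ring, and that ring has an acetyl group at the para position. Si1 also holds a methylene carbon, C7. C7 bears the cyano group, with C3 attached to it and N2 at the end of the chain. Those are the groups around the reacting atoms. Now I write the step out: `CC(=O)c1ccc([SiH2:1][CH2:7][C:3]#[N:2])cc1>>CC(=O)c1ccc([SiH2:1][N:2]=[C:3]=[CH2:7])cc1`. As drawn, from left to right, this step is a 1,3 shift of silicon from carbon to nitrogen in alpha-silyl nitriles.

I count what changes. Si1-C7 breaks. Si1-N2 forms. Silicon starts on carbon and ends on nitrogen. C7-C3 rises to a double bond. C3-N2 is drawn triple on the left and double on the right. The ring and the acetyl group are drawn alike on both sides. That settles the drawing, and I move on to the energies.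

The saddle point and the minima on both sides were optimised at B3LYP-D3(BJ)/def2-SVP, in gas phase. The two other levels are single points on those geometries. I have three open questions. How high is the barrier at the geometry's own level? How far does the number differ at the other levels? What reaction energy stands beside each barrier?

Unless something else is named, barriers are counted from the reactant at its lowest located minimum and given in electronic energy, in the gas phase, at B3LYP-D3(BJ)/def2-SVP. I start with the geometry's own level. The calculation finds a barrier of 54.9 kcal/mol at B3LYP-D3(BJ)/def2-SVP in the gas phase, in electronic energy, above the reactant at its lowest located minimum. For the two ends of the step I note an 8.8 kcal/mol reaction energy at B3LYP-D3(BJ)/def2-SVP in the gas phase, in electronic energy, between the reactant and the product, each at its lowest located minimum.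

Now I take the next single point on those structures, which yields a barrier of 53.1 kcal/mol at M06-2X/6-31G(d)//B3LYP-D3(BJ)/def2-SVP in the gas phase, in electronic energy, above the reactant at its lowest located minimum. For the two ends I write down a 12.8 kcal/mol reaction energy at M06-2X/6-31G(d)//B3LYP-D3(BJ)/def2-SVP in the gas phase, in electronic energy, between the reactant and the product, each at its lowest located minimum. I fix the shift next. With B3LYP-D3(BJ)/def2-SVP as the reference, M06-2X/6-31G(d)//B3LYP-D3(BJ)/def2-SVP gives a barrier, counted from the reactant at its lowest located minimum, that is 1.8 kcal/mol lower, in electronic energy in the gas phase.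

One level remains, again as a single point, and here I get a barrier of 50.0 kcal/mol at PBE0-D3(BJ)/def2-TZVP//B3LYP-D3(BJ)/def2-SVP in the gas phase, in electronic energy, above the reactant at its lowest located minimum. The two ends carry an 8.4 kcal/mol reaction energy at PBE0-D3(BJ)/def2-TZVP//B3LYP-D3(BJ)/def2-SVP in the gas phase, in electronic energy, between the reactant and the product, each at its lowest located minimum. I close with its shift. With B3LYP-D3(BJ)/def2-SVP as the reference, PBE0-D3(BJ)/def2-TZVP//B3LYP-D3(BJ)/def2-SVP gives a barrier, counted from the reactant at its lowest located minimum, that is 4.9 kcal/mol lower, in electronic energy in the gas phase.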